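`O=c1o[cH:4][cH:7][cH:8][c:5]1Cl.FC(F)[C:2]#[CH:3]>>O=C1O[C@H:4]2[CH:7]=[CH:8][C@:5]1(Cl)[C:2](C(F)F)=[CH:3]2`

`O=c1o[cH:4][cH:7][cH:8][c:5]1F.FC(F)[C:2]#[CH:3]>>O=C1O[C@@H:4]2[CH:7]=[CH:8][C@@:5]1(F)[C:2](C(F)F)=[CH:3]2`

The two reactions shown share their class: either one, taken from left to right as drawn, is a Diels-Alder reaction of a 2-pyrone with an alkyne.

The single change between the two structures is one atom on C5 of the pyrone: the chloro member carries chlorine there, the fluoro member fluorine. On the left-hand side of each reaction stand two molecules, that pyrone and the alkyne with a difluoromethyl group on C2 and a hydrogen on its terminal carbon C3. On the right-hand side stands one molecule, a bicyclic lactone in which C5 and C4 are bridgeheads linked by three bridges of two atoms each: C2 and C3, C8 and C7, and the carbonyl carbon with the ring oxygen. Two bonds are new in both reactions, C5-C2 and C4-C3, and they close a six-membered carbocycle. No link between two atoms is gone. C5-C8 drops to a single bond, C7-C4 drops to a single bond, C8-C7 rises to a double bond, and C2-C3, a triple bond on the left-hand side, is a double bond on the right-hand side. The halogen sits on C5 on both sides, on an atom whose bonds change: on the left-hand side it is on a ring carbon next to the carbonyl carbon, on the right-hand side on a bridgehead that also carries C2.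

A reaction energy is, for both members, the difference between the separate, relaxed molecules of the two sides, left-hand side subtracted from right-hand side; reactants and products keep the structures optimised at B3LYP-D3(BJ)/def2-SVP, at whichever level their energy is computed; reaction energies are ranked with their signs, the more negative being the lower, and not ranked at 1.0 kcal/mol or less apart; what is compared throughout is the electronic reaction energy in the gas phase.

The chloro member has a reaction energy of -31.3 kcal/mol at B3LYP/def2-SVP, the fluoro member one of -34.6 kcal/mol: the fluoro member is lower in reaction energy by 3.3 kcal/mol.

The reaction energies at B3LYP-D3(BJ)/def2-SVP are -40.1 kcal/mol (the chloro member) and -42.2 kcal/mol (the fluoro member); the difference comes to 2.1 kcal/mol, and the lower value belongs to the fluoro member.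

The fluoro member's reaction energy less the chloro member's equals the energy of an exchange on paper, in which the fluoro member's reaction runs forwards and the chloro member's backwards.

The step from B3LYP/def2-SVP to B3LYP-D3(BJ)/def2-SVP changes the reaction energy of the chloro member by -8.8 kcal/mol and that of the fluoro member by -7.6 kcal/mol: the difference goes from -3.3 kcal/mol to -2.1 kcal/mol, a change of 1.2 kcal/mol.

From 315 reactions of this class 533 pairs were formed and counted: 1.1 kcal/mol is the median size of a difference's change, 8.9 kcal/mol that of a reaction energy's shift; in eight pairs out of ten the change is 2.3 kcal/mol or less; a lower member can be named at B3LYP/def2-SVP in 419 pairs: at B3LYP-D3(BJ)/def2-SVP the same member is lower in 364, the other in 4, and the call is too close in 51; that count includes this pair.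

For a pair of the class that was not counted, no correction is applied: the difference at B3LYP/def2-SVP is taken over at B3LYP-D3(BJ)/def2-SVP, and eight times out of ten that misses by 2.3 kcal/mol or less; in 364 of the 419 ranked pairs the lower member stays the same; the 1.1 kcal/mol of a difference compares with 8.9 kcal/mol for a reaction energy on its own: at least double; what is measured is the change of level, not the error of either level.

This pair's own difference changes by 1.2 kcal/mol between the two settings, within the rule's 2.3 kcal/mol; at B3LYP/def2-SVP as at B3LYP-D3(BJ)/def2-SVP, the lower reaction energy belongs to the fluoro member.

How often such an estimate holds was counted on some computed cases of the class; for further cases it may hold less often.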